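`C/[N+:2]([O-:1])=[CH:6]/c1ccccc1F.C[C:5]#[CH:3]`

C6-C3 and O1-C5 have to be made, and no bond has to be broken outright, in `C/[N+:2]([O-:1])=[CH:6]/c1ccccc1F.C[C:5]#[CH:3]>>C[N:2]1[O:1][C:5](C)=[CH:3][C@@H:6]1c1ccccc1F`. The step drawn here, read from left to right, is a 1,3-dipolar cycloaddition of a nitrone to an alkyne.

What does the nitrone bring? Its C6-N2 link is drawn as a double bond, with a positive formal charge on N2 and a negative formal charge on O1. N2 bears a methyl group in addition to O1 and C6. C6 bears one hydrogen and a phenyl ring, and that ring carries fluorine on the ring carbon next to the one bonded to C6.

What does the alkyne bring? Propyne has its triple bond between C3 and C5. C3 is the terminal carbon and bears one hydrogen, while C5 bears a methyl group.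

Which end meets which? As drawn, the carbon C6 of the nitrone bonds to the terminal carbon C3, a new carbon-carbon bond. The oxygen O1 bonds to the methyl-bearing carbon C5, a new carbon-oxygen bond.

What becomes of the bonds already present? C6-N2 drops to a single bond, and C3-C5 drops to a double bond. N2-O1 is drawn as a single bond on both sides of the arrow. N2 and O1 carry no formal charge in the product.

What is new in the product? A five-membered ring closes through O1, C5, C3, C6 and N2, and it holds the double bond between C3 and C5. C6 now bears hydrogen, the fluorinated phenyl ring, N2 and C3, and it is drawn with one defined configuration.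

Both barriers are electronic energies in the gas phase, counted from the separated molecules, on geometries from B3LYP-D3(BJ)/def2-SVP. The barrier of this step: 17.4 kcal/mol at M06-2X/def2-TZVP; 15.4 kcal/mol at ωB97M-V/def2-TZVP; the move, -2.0 kcal/mol. Eight of ten of the 194 steps of its class computed alike show a move between -1.9 kcal/mol and -0.8 kcal/mol, with a median of -1.2 kcal/mol: this step lies under the lower end of that span. Add the class's median to a barrier at M06-2X/def2-TZVP: in eight of ten or more of these steps the sum lay within 0.7 kcal/mol of the barrier at ωB97M-V/def2-TZVP; on a next step of the class allow for as much. Tried on this step: 16.2 kcal/mol expected, 15.4 kcal/mol found at ωB97M-V/def2-TZVP: off by 0.8 kcal/mol, outside the allowance.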